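`COC(=O)[C:1]1=[C:9](F)[N:8](C)[C:6](=[O:2])[C:4]1=[O:7]>>COC(=O)[C:1](/[C:9](F)=[N:8]/C)=[C:4]=[O:7].[C-:6]#[O+:2]`

`COC(=O)[C:1]1=[C:9](C(F)(F)F)[N:8](C)[C:6](=[O:2])[C:4]1=O>>COC(=O)[C:1](/[C:9](C(F)(F)F)=[N:8]/C)=[C:4]=O.[C-:6]#[O+:2]`

Taken from left to right as drawn, the one reaction is a loss of carbon monoxide from a pyrrole-2,3-dione to an imidoylketene and so is the other.

The fluoro member and the trifluoromethyl member start from the same five-membered ring, built from C1, C9, N8, C6 and C4. On the left-hand side of each, that ring has a double bond between C1 and C9, a methyl ester group on C1, a methyl group on N8, and two neighbouring carbonyl carbons, C6 and C4, with O2 as the oxygen on C6. The right-hand side of each holds two separate molecules: carbon monoxide, made of C6 and O2, and an open chain ending in a ketene at C4. Two bonds break, N8-C6 and C6-C4, and the ring is gone. C6-O2, a double bond on the left, is a triple bond on the right. N8-C9 rises to a double bond. C1-C9 drops to a single bond. C4-C1 rises to a double bond, which gives the ketene its carbon-carbon link. The one group that is changed stands on C9: a fluorine atom in the fluoro member, and a trifluoromethyl group, attached through its carbon, in the trifluoromethyl member. C9 is itself an atom whose bonds change, on the left as a ring atom and on the right as the chain carbon between N8 and C1. The group is bonded directly to it on both sides and sits next to N8 and C1.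

Two reaction energies within 1.0 kcal/mol of each other are too close to call; otherwise the more negative one is named as the lower; one definition serves both members: right-hand side less left-hand side, taken between the separate, relaxed molecules of the two sides; the four reaction energies are electronic energies, computed for the gas phase; the same structures, those optimised at B3LYP-D3(BJ)/def2-SVP, are used at both levels.

At M06-2X/def2-TZVP, 21.4 kcal/mol is computed as the reaction energy of the fluoro member, 23.8 kcal/mol as that of the trifluoromethyl member; the difference comes to 2.4 kcal/mol, and the lower value belongs to the fluoro member.

At ωB97M-V/def2-TZVP the reaction energy of the fluoro member is 21.6 kcal/mol and that of the trifluoromethyl member 24.4 kcal/mol: a difference of 2.8 kcal/mol, and the fluoro member lies lower.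

Subtracting the fluoro member's reaction energy from the trifluoromethyl member's gives the energy of a formal exchange: the trifluoromethyl member's reaction forwards, the fluoro member's backwards.

The step from M06-2X/def2-TZVP to ωB97M-V/def2-TZVP changes the reaction energy of the fluoro member by +0.2 kcal/mol and that of the trifluoromethyl member by +0.6 kcal/mol; with its sign, the difference is +2.4 kcal/mol before and +2.8 kcal/mol after the change, 0.4 kcal/mol apart.

In this class, where 202 pairs of 139 reactions are counted, this change of level shifts a reaction energy by 0.3 kcal/mol and the difference within a pair by 0.3 kcal/mol, median sizes; in eight pairs out of ten the difference changes by at most 0.7 kcal/mol; a lower member is named at M06-2X/def2-TZVP in 144 pairs; at ωB97M-V/def2-TZVP that member stays lower in 136, gives way in none, and the call is too close in 8; this pair was itself counted.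

If a further pair from the class is to be judged, the difference at ωB97M-V/def2-TZVP can be put equal to the one at M06-2X/def2-TZVP, a rule that is off by 0.7 kcal/mol or less eight times out of ten; in 136 of the 144 ranked pairs the lower member stays the same; single reaction energies are shifted no more than differences in this class: 0.3 kcal/mol against 0.3 kcal/mol in the median; agreement between the two settings is counted; the accuracy of either level is a separate matter.

For this pair the rule is off by 0.4 kcal/mol, a miss within the 0.7 kcal/mol that covers eight pairs in ten; the fluoro member stays the lower member, at M06-2X/def2-TZVP and at ωB97M-V/def2-TZVP.

How often such an estimate holds was counted on some computed cases of the class; for further cases it may hold less often.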